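In this case the forecaster saw the structures, the bonds that change, the level, the medium and what was asked. Every number of the calculation stayed hidden from it. The step as drawn is `Cl[C:7](=[CH2:8])[CH:6]=[O:9].CO[CH:1]=[CH2:5]>>CO[C@H:1]1[O:9][CH:6]=[C:7](Cl)[CH2:8][CH2:5]1`. As drawn, from left to right, this step is a hetero-Diels-Alder reaction of a heterodiene with an alkene. Partner A is `[CH2:8]=[C:7](Cl)[CH:6]=[O:9]`, which bears C6, C7, C8 and O9, and partner B is `[CH2:5]=[CH:1]OC`, which bears C1 and C5. Read from the drawing, C8-C5 and O9-C1 are new bonds, C7-C6 rises to a double bond, and C8-C7, C6-O9 and C5-C1 each drop to a single bond. The product is a ring of six atoms that holds O9 and carries the methoxy group on C1 and the chlorine on C7.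

The forecaster reasoned that the methoxy group on partner B would push electron density onto C5. It reasoned that O9 would pull density away from the chain of partner A. It expected C8 to be the electrophilic terminus, and it thought the chlorine on C7 should sharpen this. The forecaster pictured C5 attacking C8 first, and it expected O9 to close onto C1 only after charge had built up at C1. That pairing should give a partly formed C8-C5 bond and a much longer O9-C1 contact. The forecaster judged that bonds still this long would mean a reactant-like saddle point, and it concluded that the transition state would be early. It expected a moderate enthalpic cost and a large entropic penalty when two molecules combine, and it thought the chlorine would trim the barrier slightly.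

The saddle point located in the calculation carries a single imaginary frequency of 440i cm-1. Its carbon-carbon contact appears as C8-C5 at 1.93 Å at the transition state, and the forecast of 2.05 Å for C8-C5 proved 0.12 Å too long, which counts as a hit. On the oxygen side the optimised structure has O9-C1 at 2.63 Å. The forecast of 2.60 Å for O9-C1 proved 0.03 Å too short, which counts as a hit. For comparison, the closed ring has C8-C5 at 1.53 Å at the product end of the path and O9-C1 at 1.44 Å.

How far have the bonds come at this point? Charges are IAO charges and bond orders are Wiberg bond orders in the IAO basis, at B3LYP-D3(BJ)/def2-SVP. Of the two bonds being made, the structure shows a bond order of 0.53 for C8-C5 at the transition state and a bond order of 0.13 for O9-C1. Along the chain of partner A it has a bond order of 1.29 for C7-C6, a bond order of 1.35 for C8-C7 and a bond order of 1.59 for C6-O9. The alkene of partner B has a bond order of 1.40 for C5-C1. Expressed as progress, C8-C5 stands at 53% of its change in bond order, and O9-C1 stands at 14% of its change in bond order. The two forming bonds have made 33% of their change in bond order on average, with a synchronicity of 0.42 at the transition state. The blind forecast that the transition state would be early holds: the saddle point is early. Along the path C8-C5 changes before O9-C1, and the path has a single stage. The motion across the barrier has the same character: C8-C5 makes up 94% of the stretching of the two forming bonds in the imaginary mode, and O9-C1 makes up 6% of the stretching of the two forming bonds in the imaginary mode.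

The two molecules also exchange electrons on the way up. Partner B has given up 0.30 e of charge at the transition state, and partner A has taken up 0.30 e of charge at the transition state. On the frontier orbitals of the separated partners, the gap from the HOMO of partner B to the LUMO of partner A at B3LYP-D3(BJ)/def2-SVP, 3.8 eV, is smaller than the gap from the HOMO of partner A to the LUMO of partner B at B3LYP-D3(BJ)/def2-SVP, 8.3 eV.

The energies remain to be stated. The setting, unless another is named: free energy (harmonic, 1 M), ωB97X-D/def2-SVP//B3LYP-D3(BJ)/def2-SVP, the gas phase, with a barrier measured from the separated molecules. The step as a whole comes with a reaction energy of -24.4 kcal/mol at ωB97X-D/def2-SVP//B3LYP-D3(BJ)/def2-SVP in the gas phase, in free energy (harmonic, 1 M), between the separate, relaxed molecules of the two sides. For the climb to the saddle point, level after level on the same structures (the saddle point and the minima on both sides, from B3LYP-D3(BJ)/def2-SVP), the barrier in free energy (harmonic, 1 M) above the separated molecules in the gas phase reads 20.7 kcal/mol at B3LYP-D3(BJ)/def2-SVP, 19.8 kcal/mol at B3LYP-D3(BJ)/6-31G(d), 24.2 kcal/mol at B3LYP-D3(BJ)/def2-TZVP, 18.9 kcal/mol at PBE0-D3(BJ)/def2-SVP and 24.6 kcal/mol at ωB97X-D/def2-SVP. The blind forecast of 27.0 kcal/mol for the barrier in free energy (harmonic, 1 M) above the separated molecules at ωB97X-D/def2-SVP//B3LYP-D3(BJ)/def2-SVP in the gas phase proved 2.4 kcal/mol too high.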